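Bonds to make and break in `Cl[C:5]1=[CH:3][C@@H:1](c2ccccc2)[N:8]=[N:6][CH2:9]1>>Cl[C:5](/[CH:3]=[CH:1]/c1ccccc1)=[CH2:9].[N:8]#[N:6]`: nothing to make between atoms that aren't already joined, two to break, C1-N8 and C9-N6. The step drawn here, read from left to right, is a retro-Diels-Alder loss of dinitrogen from a 3,6-dihydropyridazine to a diene. The reactant is a six-membered ring, running C5, C3, C1, N8, N6, C9 and back to C5. C5 carries the chlorine and is double-bonded to C3. C1 is a stereocentre with a phenyl group and one hydrogen. C9 is a methylene between C5 and N6. N6 and N8 are the azo pair, double-bonded to each other. On the right stand an open-chain chlorinated diene and dinitrogen. Breaking C1-N8 and C9-N6 opens the ring and frees N6 and N8 as dinitrogen, where N6-N8 rises to a triple bond. C1-C3 rises to a double bond, C5-C9 rises to a double bond, and C3-C5 drops to a single bond. In the diene, C9 is a terminal methylene, the C1-C3 double bond is drawn E, and C1 is no longer a stereocentre. Every barrier here is an electronic energy at B3LYP-D3(BJ)/def2-SVP; nothing was optimised in a solvent model: the gas-phase geometries are kept, and the energy in such a model is computed on them as they are; every barrier is taken from the reactant at its lowest located minimum. In a conductor-like polarizable continuum model of acetonitrile this step's barrier is 7.5 kcal/mol; in the SMD (solvation model based on density) continuum model of acetonitrile it is 8.0 kcal/mol: the change of model shifts the barrier by +0.5 kcal/mol. With 345 steps of this class counted, the barrier shifts by a median of +0.7 kcal/mol, in eight of ten steps by +0.5 kcal/mol to +0.9 kcal/mol; this step, itself counted, lies at the lower edge of that span. Turning to a further step of this class, the barrier in the conductor-like model of acetonitrile plus 0.7 kcal/mol serves as the estimate of the one in the SMD model of acetonitrile; the margin that goes with the estimate is 0.2 kcal/mol, the span's greatest distance from the median; that margin is on the change of model alone. With this step's own numbers the rule reads 7.5 kcal/mol plus 0.7 kcal/mol, or 8.2 kcal/mol; the barrier computed in the SMD model of acetonitrile is 8.0 kcal/mol, so that 0.2 kcal/mol lies between the two, inside the margin; without the 0.7 kcal/mol of the rule the gap is 0.5 kcal/mol.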